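`CO[C:5]1=[CH:6][CH:3]=[CH:9]C1.N#C[C:8]#[C:4]C#N`

Student: How high is the barrier of this cycloaddition, and what does each level of theory make of it?

Tutor: Begin with the ring of atoms in which the bonds change. At the saddle point the reacting atoms C5, C6, C3, C9, C4 and C8 form a ring of six atoms. Four of them come from the diene `CO[C:5]1=[CH:6][CH:3]=[CH:9]C1`, where C5 carries the methoxy group and a methylene group links C5 to C9. The other two, C8 and C4, are the alkyne carbons of `N#CC#CC#N`, each bearing a cyano group. With labels the whole step is `CO[C:5]1=[CH:6][CH:3]=[CH:9]C1.N#C[C:8]#[C:4]C#N>>CO[C@:5]12C[C@H:9]([CH:3]=[CH:6]1)[C:4](C#N)=[C:8]2C#N`.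

Read the changes off the drawn structures. C5-C8 forms and C9-C4 forms, so two new bonds tie the alkyne across the ends of the diene. C5-C6 drops to a single bond, C3-C9 drops to a single bond, and C6-C3 rises to a double bond. The triple bond C8-C4 is drawn as a double bond in the product `CO[C@@]12C=C[C@@H](C1)C(C#N)=C2C#N`, which is bicyclic, with the methylene group as a bridge.

Now your question needs energies, and an energy always belongs to a level. One convention holds throughout what I say: the level is B3LYP-D3(BJ)/def2-SVP in the gas phase and the energies are given in electronic energy, unless something else is named; a barrier is counted from the separated molecules. The saddle point and the minima on both sides were optimised there, and every other level is a single point on those structures.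

How high is the climb at the geometry's own level? The answer is a 2.2 kcal/mol barrier in electronic energy above the separated molecules at B3LYP-D3(BJ)/def2-SVP in the gas phase. What is released on the way to the product? The calculation finds a -36.0 kcal/mol reaction energy in electronic energy between the separate, relaxed molecules of the two sides at B3LYP-D3(BJ)/def2-SVP in the gas phase.

What do the other levels give? Take the first family of names, one basis set after the other. With the first basis set there is a 4.7 kcal/mol barrier in electronic energy above the separated molecules at M06-2X/6-31G(d)//B3LYP-D3(BJ)/def2-SVP in the gas phase, and in electronic energy in the gas phase, the change from B3LYP-D3(BJ)/def2-SVP to M06-2X/6-31G(d)//B3LYP-D3(BJ)/def2-SVP raises the barrier, counted from the separated molecules, by 2.5 kcal/mol. With the second basis set the result is a 5.8 kcal/mol barrier in electronic energy above the separated molecules at M06-2X/6-311+G(d,p)//B3LYP-D3(BJ)/def2-SVP in the gas phase, and in electronic energy in the gas phase, the change from B3LYP-D3(BJ)/def2-SVP to M06-2X/6-311+G(d,p)//B3LYP-D3(BJ)/def2-SVP raises the barrier, counted from the separated molecules, by 3.6 kcal/mol.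

Next comes the second family, again in two basis sets. Here in electronic energy in the gas phase, the change from B3LYP-D3(BJ)/def2-SVP to ωB97X-D/def2-SVP//B3LYP-D3(BJ)/def2-SVP raises the barrier, counted from the separated molecules, by 3.4 kcal/mol. For its partner, in electronic energy in the gas phase, the change from B3LYP-D3(BJ)/def2-SVP to ωB97X-D/6-311+G(d,p)//B3LYP-D3(BJ)/def2-SVP raises the barrier, counted from the separated molecules, by 4.7 kcal/mol.

One level remains. It yields a 1.2 kcal/mol barrier in electronic energy above the separated molecules at PBE0-D3(BJ)/def2-TZVP//B3LYP-D3(BJ)/def2-SVP in the gas phase, and in electronic energy in the gas phase, the change from B3LYP-D3(BJ)/def2-SVP to PBE0-D3(BJ)/def2-TZVP//B3LYP-D3(BJ)/def2-SVP moves the barrier, counted from the separated molecules, by 1.0 kcal/mol, which counts as about the same.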